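Question: for the addition of a nitrile oxide to the allyl double bond of an N-allyl imide, what would be forecast from the structures alone, and what does the calculation give for the geometry, the position and the height of the transition state?

The forecaster could see the two drawn reactants, the drawn product, the list of bonds that change, and the level and medium that were asked for. It could see no energy, no length, no bond order and no charge from the calculation. To fix the names, partner A is `C=C[C:7]#[N+:4][O-:5]`, which bears N4, O5 and C7, and partner B is `[CH2:6]=[CH:3]CN1C(=O)C=CC1=O`, which bears C3 and C6. The labelled reaction is `C=C[C:7]#[N+:4][O-:5].O=C1C=CC(=O)N1C[CH:3]=[CH2:6]>>C=C[C:7]1=[N:4][O:5][C@@H:3](CN2C(=O)C=CC2=O)[CH2:6]1`. Read off the drawing, C7 is the carbon of the nitrile oxide and carries a vinyl group, N4 bears the formal positive charge and O5 the formal negative one. C6 is the terminal methylene carbon of the allyl group, and C3 is its inner neighbour, which is joined through one methylene group to the imide nitrogen. The bond C7-C6 forms and the bond O5-C3 forms, so a ring closes from C7, N4, O5, C3 and C6. C6-C3 drops to a single bond, and C7-N4 from a triple to a double bond, in the product as drawn. The ring double bond of the imide is drawn unchanged on both sides.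

Now the forecast. The forecaster reasoned that the vinyl group on C7 conjugates with the dipole and also stabilises the reactant, so that its net effect on the barrier should be small. The forecaster thought that the imide nitrogen is not conjugated with the reacting double bond, so the alkene should behave like a simple monosubstituted olefin. The forecaster therefore expected a barrier typical of nitrile oxide additions to unactivated terminal alkenes. For the geometry, it reasoned that the carbon end of the dipole has the larger orbital coefficient toward the terminal alkene carbon, so the carbon-carbon contact should be the tighter of the two and the carbon-oxygen contact should be the more stretched. The forecaster argued that both forming bonds would still be well stretched against their final values and that the alkene would be only partly pyramidalised, so the transition state was expected to sit early on the path.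

Now the calculation, beginning with geometry. At the saddle point the reacting atoms form a ring of five atoms, and along the path the bonds change in one stage. The optimised structure has C7-C6 at 2.17 Å at the transition state, to be set beside C7-C6 at 1.51 Å at the product end of the path. On this carbon-carbon distance, the blind forecast of 2.20 Å for C7-C6 at the transition state came out 0.03 Å too long, which counts as a hit. The other closing contact is found as O5-C3 at 2.41 Å, against O5-C3 at 1.45 Å at the product end of the path. The blind forecast of 2.50 Å for O5-C3 at the transition state came out 0.09 Å too long, which counts as a hit.

How far have the bonds come at that point? A convention is needed here: by bond order is meant the Wiberg bond order in the IAO basis, by charge the IAO charge, at B3LYP-D3(BJ)/def2-SVP. By this count C7-C6 has covered 31% of the way to its product bond order at the transition state, and O5-C3 has covered 22% of the way to its product bond order. Within the dipole and the alkene the calculation finds a bond order of 2.04 for C7-N4, a bond order of 1.41 for N4-O5 and a bond order of 1.66 for C6-C3. As a summary figure, on average the two forming bonds stand at 27% of their change in bond order. Regarding the position along the path, the blind forecast that the transition state would be early holds: this is an early transition state.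

Last, the energies, with their convention: unless something else is named, an energy here is an electronic energy at ωB97M-V/def2-TZVP on geometries from B3LYP-D3(BJ)/def2-SVP in the gas phase, and a barrier is counted from the complex of the two partners. The ring closure comes with a reaction energy in electronic energy between the minima at the two ends of the path at ωB97M-V/def2-TZVP//B3LYP-D3(BJ)/def2-SVP in the gas phase that comes to -46.3 kcal/mol. The climb to the saddle point is a barrier of 17.5 kcal/mol in electronic energy above the complex of the two partners at ωB97M-V/def2-TZVP//B3LYP-D3(BJ)/def2-SVP in the gas phase. For the height, then, the blind forecast of 13.0 kcal/mol for the barrier in electronic energy above the complex of the two partners at ωB97M-V/def2-TZVP//B3LYP-D3(BJ)/def2-SVP in the gas phase came out 4.5 kcal/mol too low.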